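`CCOC(=O)[C:3](=[O:6])[CH2:8][SiH:2](C)C`

Si2-O6 has to be made and Si2-C8 has to be broken in `CCOC(=O)[C:3](=[O:6])[CH2:8][SiH:2](C)C>>CCOC(=O)[C:3]([O:6][SiH:2](C)C)=[CH2:8]`. The step drawn here, read from left to right, is a 1,3-shift of a silyl group from carbon to oxygen.

What is the reactant? It is a ketone that also holds an ethyl ester group. C3 is the ketone carbon: it is doubly bonded to O6 and singly bonded to C8 and to the carbonyl carbon of the ester group. C8 is a methylene carbon, bonded to C3 and Si2 and bearing two hydrogens.

What does the silicon carry? Si2 bears one hydrogen and two methyl groups, and all three stay on it from reactant to product. It has four bonds on each side of the arrow. The fourth goes to C8 in the reactant and to O6 in the product.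

How are the reacting atoms connected as drawn? The chain runs Si2, C8, C3, O6, so the silicon and the ketone oxygen stand at its two ends, with C8 and C3 between them.

What lies outside the change? The ethyl ester group keeps all of its bonds, and it stays on C3. Neither molecule carries a formal charge.

What is new in the product? The new Si2-O6 bond links the silicon to the oxygen, and O6 now joins C3 to Si2. C3-O6 drops to a single bond. C8-C3 rises to a double bond, and C8 is now a methylene end that bears its two hydrogens.

The geometries come from B3LYP-D3(BJ)/def2-SVP; the barriers, electronic energies in the gas phase, count from the reactant at its lowest located minimum.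

Between M06-2X/def2-TZVP and ωB97M-V/def2-TZVP this step's barrier moves by -1.0 kcal/mol: from 33.3 kcal/mol to 32.3 kcal/mol. The 118 steps of its class computed alike show -0.6 kcal/mol in the median for that change, eight of ten between -0.9 kcal/mol and -0.4 kcal/mol: this step lies under the lower end of that span. A next step of this class computed alike: its barrier at M06-2X/def2-TZVP plus the class's median, give or take 0.3 kcal/mol, is what to expect at ωB97M-V/def2-TZVP: it held in eight of ten or more of these steps. For this step the sum is 32.7 kcal/mol and the barrier at ωB97M-V/def2-TZVP 32.3 kcal/mol: 0.4 kcal/mol apart, outside the allowance; taken as it is, the barrier at M06-2X/def2-TZVP misses that at ωB97M-V/def2-TZVP by 1.0 kcal/mol; this step is itself among the 118 steps counted.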